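Two bonds have to be made in `O=[C:7]=[C:5](Cl)Cl.COC(C)(C)[C:4]#[CH:6]>>COC(C)(C)[C:4]1=[CH:6][C:5](Cl)(Cl)[C:7]1=O`: C5-C6 and C7-C4. What happens to the bonds already there? C5-C7, double in the left-hand molecule, drops to a single bond, and the triple bond C4-C6 ends as a double bond. The product carries a four-membered ring. The step drawn here, read from left to right, is a [2+2] cycloaddition of a ketene with an alkyne to a cyclobutenone.

How high is the barrier on the way there? A sceptic wants two things settled before accepting any number: high in which kind of energy, and high above what? Unless something else is named, barriers are counted from the separated molecules and given in electronic energy, in the gas phase, at ωB97M-V/def2-TZVP//B3LYP-D3(BJ)/def2-SVP. On that convention the calculation finds a 16.9 kcal/mol barrier at ωB97M-V/def2-TZVP//B3LYP-D3(BJ)/def2-SVP in the gas phase, in electronic energy, above the separated molecules.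

That number belongs to nuclei at rest. What happens once they are allowed their zero-point motion? The step now has a 17.2 kcal/mol barrier at ωB97M-V/def2-TZVP//B3LYP-D3(BJ)/def2-SVP in the gas phase, in electronic energy with zero-point energy, above the separated molecules. Temperature is the next thing to ask about. The enthalpy of activation is the enthalpy of the transition state minus that of the starting point. For this step the count comes to a 16.8 kcal/mol barrier at ωB97M-V/def2-TZVP//B3LYP-D3(BJ)/def2-SVP in the gas phase, in enthalpy, above the separated molecules.

And free energy, the next kind along? Here the step stands at a 29.7 kcal/mol barrier at ωB97M-V/def2-TZVP//B3LYP-D3(BJ)/def2-SVP in the gas phase, in free energy (harmonic, 1 atm), above the separated molecules. Does the handling of the low modes matter? The treatment after Grimme leads to a 30.7 kcal/mol barrier at ωB97M-V/def2-TZVP//B3LYP-D3(BJ)/def2-SVP in the gas phase, in free energy (low modes after Grimme, 1 atm), above the separated molecules. Does the standard state matter as well? With that change the harmonic treatment leads to a 27.8 kcal/mol barrier at ωB97M-V/def2-TZVP//B3LYP-D3(BJ)/def2-SVP in the gas phase, in free energy (harmonic, 1 M), above the separated molecules. The same change applied to the low-mode treatment leads to a 28.9 kcal/mol barrier at ωB97M-V/def2-TZVP//B3LYP-D3(BJ)/def2-SVP in the gas phase, in free energy (low modes after Grimme, 1 M), above the separated molecules.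

One question is still open: is the zero itself beyond dispute? The two molecules also form a complex, and that minimum offers a starting point of its own. What does the count look like from there? The saddle point now stands at a 21.1 kcal/mol barrier at ωB97M-V/def2-TZVP//B3LYP-D3(BJ)/def2-SVP in the gas phase, in electronic energy, above the complex of the two partners. Its free-energy counterpart is a 23.4 kcal/mol barrier at ωB97M-V/def2-TZVP//B3LYP-D3(BJ)/def2-SVP in the gas phase, in free energy (harmonic, 1 atm), above the complex of the two partners.

How far apart do the two zeros lie? Counted from the complex of the two partners the barrier in electronic energy at B3LYP-D3(BJ)/def2-SVP in the gas phase is 6.8 kcal/mol higher than counted from the separated molecules. The depth of the complex is no sharp number here: in a double-zeta basis close partners borrow each other's basis functions, and that lowers both the complex and the transition state by a few kcal/mol against the separated molecules.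

Where does the step lead?

The path has a -52.6 kcal/mol reaction energy at B3LYP-D3(BJ)/def2-SVP in the gas phase, in electronic energy, between the minima at the two ends of the path. The step has a -52.8 kcal/mol reaction energy at ωB97M-V/def2-TZVP//B3LYP-D3(BJ)/def2-SVP in the gas phase, in electronic energy, between the minima at the two ends of the path.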